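`C=[C:1]([N:7]=[C:3]=N)[C:4](C)=O`

A methylene end, an acetyl group and a nitrogen all sit on one carbon, C1, in the starting material of this step: `C=[C:1]([N:7]=[C:3]=N)[C:4](C)=O>>[H]/N=[C:3](\[N:7]=[C:1]=C)[C:4](C)=O`. The steps of its class are taken from two public data sets and computed anew: those in which the same pattern of bonds between the same elements forms, breaks and changes in order.

The starting material is a small open chain with no ring in it. C1 is an alkene carbon: its double bond goes to the methylene end, which carries two hydrogens, and its two single bonds go to N7 and C4. C4 is the carbonyl carbon of the acetyl group, bonded to a methyl group and to the carbonyl oxygen. N7 is the inner nitrogen of a carbodiimide unit: it is double-bonded to C3, and C3 is double-bonded in turn to a terminal nitrogen that bears one hydrogen. C3 itself carries no hydrogen and has only those two nitrogens as neighbours. C1 and C3 are therefore both joined to N7, and the acetyl group stands on C1.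

Across the step the acetyl group changes carbons. C4-C1 breaks and C4-C3 forms, while the methyl group and the carbonyl oxygen stay on C4. Along the chain, C1-N7 rises to a double bond and N7-C3 drops to a single bond. At the saddle point the reacting atoms C1, N7, C3 and C4 form a ring of four atoms. The product is a ketenimine: C1 now has double bonds to N7 and to the methylene end, and C3 now bears the acetyl group, a single bond to N7 and its double bond to the terminal nitrogen.

On geometries from B3LYP-D3(BJ)/def2-SVP throughout: electronic energies in the gas phase, with barriers from the minimum at the reactant end of the path. At M06-2X/def2-TZVP this step's barrier is 93.6 kcal/mol, at ωB97M-V/def2-TZVP 93.4 kcal/mol: a move by -0.2 kcal/mol. Of its class 135 steps are computed alike: for them that move has a median of +0.7 kcal/mol, and eight of ten lie between -1.7 kcal/mol and +2.5 kcal/mol: this step lies inside that span. The barrier at M06-2X/def2-TZVP with the class's median added came within 2.4 kcal/mol of the barrier at ωB97M-V/def2-TZVP in eight of ten or more of these steps: allow for as much on a next step of the class. For this step the sum is 94.3 kcal/mol and the barrier at ωB97M-V/def2-TZVP 93.4 kcal/mol: 0.9 kcal/mol apart, within the allowance; with nothing added the two barriers lie 0.2 kcal/mol apart; this step is one of the 135 steps counted.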